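Question: for the addition of `C=CC[N+:3](=[CH2:9])[O-:2]` to `[CH2:6]=[C:4](C)C=O` giving `C=CCN1C[C@](C)(C=O)CO1`, how high is the barrier, how long are the two new bonds at the transition state, and what does that transition state look like?

The forecaster could see the drawn structures, the list of bonds that change, and the method that was to be applied. It could see no energy, no length and no bond order. To fix the names, partner A is `C=CC[N+:3](=[CH2:9])[O-:2]`, which bears O2, N3 and C9, and partner B is `[CH2:6]=[C:4](C)C=O`, which bears C4 and C6. The drawn structures show this much: C9-C4 forms and O2-C6 forms, and the product holds a ring of five atoms made of O2, N3, C9, C4 and C6. C9-N3 drops to a single bond, and C4-C6 drops to a single bond. C4 bears a methyl group and a formyl group, and in the product it has four carbon neighbours. C6 is a methylene end.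

The forecaster reasoned that the formyl group would lower the empty orbital of the alkene and would put its largest lobe on the methylene end. It reasoned that the oxygen end of the other molecule would carry the greater share of the filled orbital, so it expected the bond from oxygen to be the more advanced of the two. The carbon-carbon bond was expected to trail, since the forecaster thought that the approach to a carbon with a methyl and a formyl group would be the harder one. On the lengths, the forecaster therefore guessed a shorter distance for the bond from oxygen than for the carbon-carbon bond. Both bonds were expected to be incomplete at the saddle point, and the forecaster judged that the transition state would be central. For the barrier, the forecaster argued that the enthalpic part would be small, that bringing two molecules into one would cost entropy, and that the carbon with four carbon neighbours would add to the cost.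

Now the calculation, beginning with geometry. The reacting atoms form a ring of five atoms at the saddle point, in the endo arrangement, with the formyl group s-cis to the reacting double bond beside it, and the structure has a single imaginary frequency of 416i cm-1. The optimised saddle point has C9-C4 at 2.33 Å at the transition state. On this distance, the forecast of 2.32 Å for C9-C4 came out 0.01 Å too short, which counts as a hit. The other new bond appears as O2-C6 at 1.86 Å. The forecast of 2.08 Å for O2-C6 came out 0.22 Å too long.

The next question is how far each bond has come. A word on terms is needed here: by bond order is meant the Wiberg bond order in the IAO basis, by charge the IAO charge, at B3LYP-D3(BJ)/def2-SVP. In these terms, C9-C4 has covered 30% of the way to its product bond order at the transition state, and O2-C6 has covered 52% of the way to its product bond order. Over the pair, the two forming bonds have made 41% of their change in bond order on average. As to the place of the saddle point along the way, the blind forecast that the transition state would be central holds: this is a central transition state.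

The energy remains. For the convention, energies are given in free energy (harmonic, 1 M) at ωB97M-V/def2-TZVP//B3LYP-D3(BJ)/def2-SVP in the gas phase, unless something else is named, and a barrier is counted from the separated molecules. The product side lies at a reaction energy of -14.5 kcal/mol in free energy (harmonic, 1 M) between the separate, relaxed molecules of the two sides at ωB97M-V/def2-TZVP//B3LYP-D3(BJ)/def2-SVP in the gas phase. The climb to the saddle point comes out as a barrier of 21.4 kcal/mol in free energy (harmonic, 1 M) above the separated molecules at ωB97M-V/def2-TZVP//B3LYP-D3(BJ)/def2-SVP in the gas phase. Set against that height, the blind forecast of 26.0 kcal/mol for the barrier in free energy (harmonic, 1 M) above the separated molecules at ωB97M-V/def2-TZVP//B3LYP-D3(BJ)/def2-SVP in the gas phase came out 4.6 kcal/mol too high.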